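`C[c:4]1[n:10][n:11][cH:5][n:2][n:9]1.C[Si](C)(C)[C:3]#[CH:1]>>C[Si](C)(C)[C:3]1=[CH:1][C@:4]2(C)[N:10]=[N:11][C@H:5]1[N:2]=[N:9]2`

`C[c:4]1[n:10][n:11][cH:5][n:2][n:9]1.[CH:1]#[CH:3]>>C[C@@:4]12[N:10]=[N:11][C@@H:5]([N:2]=[N:9]1)[CH:3]=[CH:1]2`

The pair shown is made of two reactions of a single class: each time, from left to right as drawn, a Diels-Alder reaction of an azine with an alkyne.

One group is swapped between the two reactions: the trimethylsilyl member has a trimethylsilyl group on C3 of the alkyne, and the hydrogen member has a plain hydrogen there. On the left-hand side of each reaction I see two separate molecules. One is the azine, a six-membered ring running C4, N10, N11, C5, N2, N9, with a methyl group on C4 and a hydrogen on C5. The other is the alkyne, with C1 and C3 joined by a triple bond. On the right-hand side of each stands one molecule. It has two new bonds that the left-hand side lacks: C4-C1 and C5-C3. No bond breaks as drawn. C1-C3 is a double bond on the right. N9-N2 and N10-N11 each rise to a double bond, while C4-N9, C4-N10, N2-C5 and N11-C5 each drop to a single bond. C4 and C5 end up linked by three bridges of two atoms each. The changed group sits on C3 on both sides, directly on an atom whose bonds change, and on the right C3 is the carbon bonded to C5.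

Structures are not part of the comparison: reactants and products are those optimised at B3LYP-D3(BJ)/def2-SVP for both levels; one definition serves both members: right-hand side less left-hand side, taken between the separate, relaxed molecules of the two sides; which member has the lower, that is the more negative, reaction energy is said only for differences above 1.0 kcal/mol; gas phase and electronic energy are common to the four reaction energies.

At B3LYP-D3(BJ)/def2-SVP the reaction energy of the trimethylsilyl member is -36.3 kcal/mol and that of the hydrogen member -41.8 kcal/mol; the difference comes to 5.5 kcal/mol, and the lower value belongs to the hydrogen member.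

Taken at B3LYP-D3(BJ)/def2-TZVP, the reaction energy is -30.9 kcal/mol in the trimethylsilyl member's case and -37.1 kcal/mol in the hydrogen member's; the hydrogen member's reaction energy is the lower of the two, by 6.2 kcal/mol.

The difference, the hydrogen member's reaction energy less the trimethylsilyl member's, is what a formal exchange would cost or give: the hydrogen member's reaction forwards together with the trimethylsilyl member's backwards.

From B3LYP-D3(BJ)/def2-SVP to B3LYP-D3(BJ)/def2-TZVP, +5.4 kcal/mol is the shift of the trimethylsilyl member's reaction energy and +4.7 kcal/mol that of the hydrogen member's: the difference goes from -5.5 kcal/mol to -6.2 kcal/mol, a change of 0.7 kcal/mol.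

In this class, where 100 pairs of 84 reactions are counted, the median shift of a reaction energy is 4.9 kcal/mol in size, the median change of a difference 0.6 kcal/mol; eight in ten differences change by 1.0 kcal/mol or less; 82 pairs can be ranked at B3LYP-D3(BJ)/def2-SVP, and at B3LYP-D3(BJ)/def2-TZVP the ranking is unchanged in 77, reversed in none and lost, as too close, in 5; the pairs counted for the class include this pair.

Given a further pair from this class, take the difference at B3LYP-D3(BJ)/def2-TZVP to be its value at B3LYP-D3(BJ)/def2-SVP: within 1.0 kcal/mol of that value eight times out of ten; the lower member stays the lower in 77 of 82 pairs that can be ranked; a difference changes by 0.6 kcal/mol in the median, a reaction energy on its own shifts by 4.9 kcal/mol: at least twice as much; the counts compare one setting with the other and give no verdict on either level.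

The rule, applied to this pair, misses by 0.7 kcal/mol, within the 1.0 kcal/mol allowed; the hydrogen member stays the lower member, at B3LYP-D3(BJ)/def2-SVP and at B3LYP-D3(BJ)/def2-TZVP.

How often such an estimate holds was counted on some computed cases of the class; for further cases it may hold less often.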